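Right, the drawing first. The step is `COc1ccccc1[N:3]1[CH2:1][C:9](C)(C)[C:4]1=O>>COc1ccccc1[N:3]=[C:4]=O.C[C:9](C)=[CH2:1]`.

I take the left side. The drawn ring has four atoms. It runs from N3 to C1, on to C9, on to C4 and back to N3. N3 carries the benzene ring with its methoxy group, and that methoxy group sits on the ring carbon next to the one bonded to N3. C1 is a methylene, bonded to N3 and to C9. C9 carries two methyl groups and has no hydrogen. C4 is the carbonyl carbon, bonded to N3 and to C9.

As drawn, from left to right, this step is a [2+2] cycloreversion of a beta-lactam to an alkene and an isocyanate.

Now the right side. Two bonds break: C9-C4 and C1-N3. C9-C1 rises to a double bond. That is the alkene, with C1 as its methylene end and the two methyl groups on C9. N3-C4 rises to a double bond. That is the isocyanate, with the carbonyl oxygen still on C4 and the benzene ring still on N3. The drawing tells me which atoms part. It leaves open how the path runs, and that is what I ask next.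

I have my atoms. Now I need terms for the numbers. Unless something else is named, an energy here is an electronic energy at B3LYP-D3(BJ)/def2-SVP in the gas phase and a barrier is counted from the minimum at the reactant end of the path. Bond orders are Wiberg bond orders in the IAO basis and charges are IAO charges.

In the calculation I put my eye on C9-C4 and C1-N3. At 1% of the stretch of the path in which the bonds change, the electronic energy at B3LYP-D3(BJ)/def2-SVP in the gas phase is 30.9 kcal/mol above the minimum at the reactant end of the path, with C9-C4 at 1.52 Å (bond order 0.90), C1-N3 at 1.67 Å (0.87). For the route as a whole, the path runs in one stage.

Where does the transition state lie? The transition state lies at 59% of the stretch of the path in which the bonds change. How high does it stand? Computed, the climb comes to a 56.1 kcal/mol barrier above the minimum at the reactant end of the path, in electronic energy at B3LYP-D3(BJ)/def2-SVP in the gas phase. Beside it stands a 59.4 kcal/mol barrier above the minimum at the reactant end of the path, in electronic energy at ωB97M-V/def2-TZVP//B3LYP-D3(BJ)/def2-SVP in the gas phase.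

How far have C9-C4 and C1-N3 gone at that saddle point? At the transition state the two breaking bonds stand, on average, at 55% of their change in bond order; under 40% counts as early and over 60% as late, so it is central; the per cent of the stretch measures something else, the place on the way.

Do C9-C4 and C1-N3 change together or one after the other? Along the path C9-C4 lags behind C1-N3. Where does each bond reach its midpoint? C1-N3 is half changed at 39% of the stretch of the path in which the bonds change, and C9-C4 is half changed at 66% of that stretch.

I return to C9-C4 and C1-N3 once more. At 99% of the stretch of the path in which the bonds change, the electronic energy at B3LYP-D3(BJ)/def2-SVP in the gas phase is 38.3 kcal/mol above the minimum at the reactant end of the path, with C9-C4 at 2.34 Å (bond order 0.08), C1-N3 at 2.59 Å (0.01). At 99% of that stretch the path is not yet at its end: the energy there lies 25.9 kcal/mol above the minimum at the product end of the path. The calculation gives a reaction energy of 12.4 kcal/mol between the minima at the two ends of the path, in electronic energy at B3LYP-D3(BJ)/def2-SVP in the gas phase.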